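Student: How high is the barrier of this step, and how far does the number depend on the level of theory?

Tutor: In `C[N+:1](=[CH2:5])[N-:6]C(=O)C(F)(F)F.Clc1ccc([C:2]#[CH:3])cc1>>C[N:1]1[CH2:5][CH:3]=[C:2](c2ccc(Cl)cc2)[N:6]1C(=O)C(F)(F)F` two bonds have to be made, C5-C3 and N6-C2. As drawn, C5-N1 drops to a single bond. C3-C2, triple in the starting alkyne, stands as a double bond in the ring. The step drawn here, read from left to right, is a 1,3-dipolar cycloaddition of an azomethine imine to an alkyne.

Follow the atoms. In the left-hand molecule N1 carries a methyl group and the positive charge, C5 is its methylene end, and N6 carries the negative charge and the trifluoroacetyl group. In the alkyne, C3 is the terminal carbon with its hydrogen, and C2 bears the chlorophenyl ring. C5 joins C3 and N6 joins C2, so a ring closes: N1, C5, C3, C2 and N6, five atoms.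

The saddle point and the minima on both sides were optimised at B3LYP-D3(BJ)/def2-SVP in gas phase. Every other level here is a single point on those geometries. Three things stay open. How high is the barrier at the level of the geometry? What do the other levels give for this same saddle point? And how far does each of them stand from that first number?

Energies are given in electronic energy at B3LYP-D3(BJ)/def2-SVP in the gas phase and a barrier is counted from the separated molecules, unless something else is named. Now the barrier, level by level. The barrier in electronic energy above the separated molecules in the gas phase, always with the saddle point and the minima on both sides as optimised at B3LYP-D3(BJ)/def2-SVP, comes to 2.0 kcal/mol at B3LYP-D3(BJ)/def2-SVP, 10.9 kcal/mol at B3LYP/6-31G(d), 6.9 kcal/mol at B3LYP-D3(BJ)/def2-TZVP, 6.6 kcal/mol at M06-2X/6-31G(d), 10.6 kcal/mol at M06-2X/def2-TZVP and 6.5 kcal/mol at ωB97X-D/def2-SVP.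

What of the product side? For the ring against the two starting molecules, the calculation gives a reaction energy that comes to -59.7 kcal/mol between the separate, relaxed molecules of the two sides, in electronic energy at B3LYP-D3(BJ)/def2-SVP in the gas phase. The first two single points add a reaction energy that comes to -50.7 kcal/mol between the separate, relaxed molecules of the two sides, in electronic energy at B3LYP/6-31G(d)//B3LYP-D3(BJ)/def2-SVP in the gas phase and a reaction energy that comes to -50.3 kcal/mol between the separate, relaxed molecules of the two sides, in electronic energy at B3LYP-D3(BJ)/def2-TZVP//B3LYP-D3(BJ)/def2-SVP in the gas phase. Next stand a reaction energy that comes to -63.0 kcal/mol between the separate, relaxed molecules of the two sides, in electronic energy at M06-2X/6-31G(d)//B3LYP-D3(BJ)/def2-SVP in the gas phase and a reaction energy that comes to -54.5 kcal/mol between the separate, relaxed molecules of the two sides, in electronic energy at M06-2X/def2-TZVP//B3LYP-D3(BJ)/def2-SVP in the gas phase. The fifth single point brings a reaction energy that comes to -65.9 kcal/mol between the separate, relaxed molecules of the two sides, in electronic energy at ωB97X-D/def2-SVP//B3LYP-D3(BJ)/def2-SVP in the gas phase.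

Back to the saddle point, and to the distance of each single point from the level of the geometry. Take the first one: from B3LYP-D3(BJ)/def2-SVP to B3LYP/6-31G(d)//B3LYP-D3(BJ)/def2-SVP the barrier, counted from the separated molecules, rises by 8.9 kcal/mol; both barriers are in electronic energy in the gas phase. For the second, from B3LYP-D3(BJ)/def2-SVP to B3LYP-D3(BJ)/def2-TZVP//B3LYP-D3(BJ)/def2-SVP the barrier, counted from the separated molecules, rises by 4.9 kcal/mol; both barriers are in electronic energy in the gas phase. For the third, from B3LYP-D3(BJ)/def2-SVP to M06-2X/6-31G(d)//B3LYP-D3(BJ)/def2-SVP the barrier, counted from the separated molecules, rises by 4.6 kcal/mol; both barriers are in electronic energy in the gas phase. For the fourth, from B3LYP-D3(BJ)/def2-SVP to M06-2X/def2-TZVP//B3LYP-D3(BJ)/def2-SVP the barrier, counted from the separated molecules, rises by 8.6 kcal/mol; both barriers are in electronic energy in the gas phase. And for the fifth, from B3LYP-D3(BJ)/def2-SVP to ωB97X-D/def2-SVP//B3LYP-D3(BJ)/def2-SVP the barrier, counted from the separated molecules, rises by 4.5 kcal/mol; both barriers are in electronic energy in the gas phase.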